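The one bond that has to break in `C[Si](C)(C)[C@@H:9]1[C:1](=O)[CH:5]=[C:7]1CC#N>>C[Si](C)(C)/[CH:9]=[C:7](/CC#N)[CH:5]=[C:1]=O` is C1-C9, and every other change is a shift of order between atoms already joined. As drawn, from left to right, this step is an electrocyclic ring opening of a cyclobutenone to a vinylketene. The reactant is a ring of four carbons, running C9, C1, C5, C7 and back to C9. C1 is the carbonyl carbon, with its oxygen on a double bond outside the ring. C5 carries one hydrogen and is joined to C7 by the ring's carbon-carbon double bond. C7 carries the cyanomethyl group, a methylene with a cyano group on its end, and is tied to C9 by a single bond. C9 is the saturated ring carbon and the one stereocentre of the molecule: it bears a hydrogen and the trimethylsilyl group. The silicon therefore stands directly on one end of the bond that has to go, and the cyano group stands one methylene away from C7. The single bond C1-C9 breaks, and the ring opens. C1-C5 rises to a double bond, C7-C9 rises to a double bond, and C5-C7 drops to a single bond. No hydrogen or group changes carbon. The product, `C[Si](C)(C)/[CH:9]=[C:7](\[CH:5]=[C:1]=O)CC#N`, is an open chain: C1 now bears two double bonds, one to its oxygen and one to C5, and C9 is an alkene carbon with its hydrogen and silyl group, its stereocentre gone. As drawn, the trimethylsilyl group and the cyanomethyl group stand on opposite sides of the new C7-C9 double bond. Counted from the reactant at its lowest located minimum: electronic energies, gas phase, geometries from B3LYP-D3(BJ)/def2-SVP throughout. Between M06-2X/def2-TZVP and ωB97M-V/def2-TZVP this step's barrier moves by +0.4 kcal/mol: from 23.5 kcal/mol to 23.9 kcal/mol. Eight of ten of the 578 steps of its class computed alike show a move between +0.4 kcal/mol and +1.2 kcal/mol, with a median of +0.8 kcal/mol: this step lies at the lower edge of that span. What to allow for on a next step of this class computed alike: 0.4 kcal/mol around the barrier at M06-2X/def2-TZVP with the class's median added, as in eight of ten or more of these steps. Tried on this step: 24.3 kcal/mol expected, 23.9 kcal/mol found at ωB97M-V/def2-TZVP: off by 0.4 kcal/mol, inside the allowance.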